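In `CN(C)C(=O)[CH2:6][C:4](C)(C)[N+:9](=[O:3])[O-:5]>>CN(C)C(=O)[CH:6]=[C:4](C)C.[N:9](=[O:3])[OH:5]` the bonds to be made and broken are H6-O5, which forms, and H6-C6 and C4-N9, which break. The step drawn here, read from left to right, is a five-centre loss of nitrous acid from a nitroalkane. The reactant is an overall neutral nitroalkane that also holds a dimethylamide group. The carbonyl carbon of that group is bonded to C6, a methylene carbon with two hydrogens, and H6 is the one of these that leaves C6. The neighbour of C6 is C4, a carbon with no hydrogen: besides C6 it bears two methyl groups and N9 of the nitro group. N9 carries a formal positive charge, with a double bond to O3 and a single bond to O5, and O5 carries a formal negative charge. The atoms H6, C6, C4, N9 and O5 form an open chain in the reactant, with H6 and O5 as its two ends. Two molecules result. In the amide product C6-C4 rises to a double bond: C6 bears one hydrogen and the amide carbonyl, and C4 bears its two methyl groups. The other product is nitrous acid, where O5 bears the former H6 and neither N9 nor O5 carries a formal charge. The two barriers are taken from the reactant at its lowest located minimum; one level serves throughout, B3LYP-D3(BJ)/def2-SVP, for geometries and harmonic frequencies too; free energies are for an ideal gas at 1 atm, 298.15 K; in this class one molecule passes through the saddle point. A Gibbs free energy of activation adds to the electronic barrier the changes in zero-point energy, thermal enthalpy and, times minus the temperature, entropy. This step's barrier goes from 40.4 kcal/mol in electronic energy to 35.1 kcal/mol in free energy: by -5.3 kcal/mol. Taken alone the entropy term amounts to -0.6 kcal/mol; with one molecule, translation is kept and rotation nearly so, and what changes is vibration. With 94 of the class's steps counted the median correction is -5.3 kcal/mol; four in five range from -6.4 kcal/mol to -4.5 kcal/mol; the step told here lies inside that range. Expect a further step's barrier in free energy to be its electronic barrier less 5.3 kcal/mol, with a margin of 1.1 kcal/mol, as in at least four of five counted steps of the class. On this step the rule predicts 35.1 kcal/mol, the calculation finds 35.1 kcal/mol, 0.0 kcal/mol away, inside the margin.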